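Here is the problem as it is set. We take the rearrangement `CC(C)[C:7](C)([N:4]=[C:3]=O)[NH:2]C>>CC(C)/[C:7](C)=[N:4]\[C:3](=O)[NH:2]C`, in which the methylamino group changes its carbon within one molecule. We want the height of the barrier and the two distances from N2, to C7 and to C3, at the transition state. On the convention: what follows is electronic energy at B3LYP-D3/TZVP in the gas phase wherever nothing else is named, with each barrier counted from the reactant as the data set optimised it on its own. The RGD1 data set reports no path followed from this saddle point at a DFT level; it assigned the saddle point to this reaction with a trained classifier; the energies, at B3LYP-D3/TZVP, are the set's own, and the bond orders and charges are ours, at B3LYP-D3(BJ)/def2-SVP on the set's geometries. The data set lists this step in the opposite direction: the side told here as the reactant is the one that it lists as the product, and the barrier told here is counted from the data set's own energies of the saddle point and of that side.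

Let us read the structures. In the reactant, C7 is a quaternary carbon that carries a methyl group, an isopropyl group, the methylamino nitrogen N2 and the isocyanate nitrogen N4. N4 is doubly bonded to C3, and C3 is doubly bonded to oxygen. In the product, N2 sits on C3, which keeps its oxygen, and C7 is doubly bonded to N4. So N2-C7 breaks and N2-C3 forms. Beside them, C7-N4 rises to a double bond and C3-N4 drops to a single bond. The four reacting atoms N2, C7, N4 and C3 form a ring of four atoms at the transition state.

What would one say about that ring from the structures alone? The forecaster reasoned that C3, flanked by two heteroatoms, should draw the lone pair of N2 readily. It reasoned that the positive charge developing on C7 would be taken up by N4 and by the alkyl groups on C7. The forecaster thought that the four-membered ring and the bending of the isocyanate should keep the barrier up, while it expected the pairing of N2 with C3 to pull it down. On the geometry, the forecaster expected N2 to be partly bonded to both carbons, with the new bond to C3 moderately beyond an amide length and the old bond to C7 stretched beyond a single bond.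

Now the geometry. The saddle point shows N2-C7 at 2.02 Å and N2-C3 at 1.55 Å at the transition state. On the breaking bond: the forecast of 1.95 Å for N2-C7 was 0.07 Å too short, which counts as a hit. On the forming bond: the forecast of 1.80 Å for N2-C3 was 0.25 Å too long.

How far has each bond changed in this picture? For that we need a definition: bond orders are Wiberg bond orders in the IAO basis and charges are IAO charges, at B3LYP-D3(BJ)/def2-SVP on the data set's geometries. The calculation gives N2-C7 with a bond order of 0.44 at the transition state and N2-C3 with a bond order of 0.81. In shares of the change: N2-C7 has made 57% of its change in bond order, and N2-C3 has made 70% of its change in bond order. The other two sides of the ring appear as C7-N4 with a bond order of 1.28 and C3-N4 with a bond order of 1.37. As for where the saddle point stands between the two sides: the transition state is late.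

What about the charge on the reacting atoms? The calculation puts 0.33 e on C7 at the transition state, 0.46 e on C3 and -0.34 e on N2.

How high is the barrier, then? The calculation gives a 37.0 kcal/mol barrier in electronic energy at B3LYP-D3/TZVP in the gas phase (above the reactant as the data set optimised it on its own). On the barrier: the blind forecast of 32.0 kcal/mol for the barrier in electronic energy at B3LYP-D3/TZVP in the gas phase (above the reactant as the data set optimised it on its own) was 5.0 kcal/mol too low. For the balance between the two sides the calculation gives a reaction energy of -5.9 kcal/mol in electronic energy at B3LYP-D3/TZVP in the gas phase (between the molecules of the two sides, each as the data set optimised it on its own). For the way back we have a reverse barrier in electronic energy at B3LYP-D3/TZVP in the gas phase (above the product as the data set optimised it on its own) that comes to 42.9 kcal/mol.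

In short: a barrier of 37.0 kcal/mol in electronic energy at B3LYP-D3/TZVP in the gas phase (above the reactant as the data set optimised it on its own); N2-C7 at 2.02 Å and N2-C3 at 1.55 Å at the transition state.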